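A: How high is the barrier of this step, and how much does the number depend on the level of theory?

B: Start with the bonds. In `CC(=O)Oc1cccc([C:3]#[N+:6][S-:9])c1.C[CH:4]=[CH2:2]>>CC(=O)Oc1cccc([C:3]2=[N:6][S:9][CH2:2][C@@H:4]2C)c1`, C3-C4 and S9-C2 form. No bond breaks as drawn: C4-C2 drops to a single bond, and C3-N6, drawn triple on the left, is drawn double on the right. The product carries a five-membered ring that holds C3, N6, S9, C2 and C4.

The step drawn here, read from left to right, is a 1,3-dipolar cycloaddition of a nitrile sulfide to an alkene.

The saddle point and the minima on both sides were optimised at B3LYP-D3(BJ)/def2-SVP, and every other level in this answer is a single point on those geometries. That leaves three questions for you. How high does the saddle point stand? What does each other level give for that same saddle point? And how large is each shift against the level of the geometries?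

The level is B3LYP-D3(BJ)/def2-SVP in the gas phase and the energies are given in electronic energy, unless something else is named; a barrier is counted from the separated molecules. For the step as optimised, the calculation puts the saddle point at a 5.4 kcal/mol barrier in electronic energy above the separated molecules at B3LYP-D3(BJ)/def2-SVP in the gas phase.

Now the single points, one functional after another. The first single point comes to a 14.7 kcal/mol barrier in electronic energy above the separated molecules at B3LYP/def2-SVP//B3LYP-D3(BJ)/def2-SVP in the gas phase. Another functional on the same basis set gives a 4.8 kcal/mol barrier in electronic energy above the separated molecules at PBE0-D3(BJ)/def2-SVP//B3LYP-D3(BJ)/def2-SVP in the gas phase. The last single point changes functional and basis set, and it comes out with a 10.5 kcal/mol barrier in electronic energy above the separated molecules at M06-2X/def2-TZVP//B3LYP-D3(BJ)/def2-SVP in the gas phase.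

What about the energy of the whole step? For the optimised structures, the answer is a reaction energy of -45.1 kcal/mol in electronic energy between the separate, relaxed molecules of the two sides at B3LYP-D3(BJ)/def2-SVP in the gas phase. The first single point has a reaction energy of -35.7 kcal/mol in electronic energy between the separate, relaxed molecules of the two sides at B3LYP/def2-SVP//B3LYP-D3(BJ)/def2-SVP in the gas phase. Next stands a reaction energy of -54.3 kcal/mol in electronic energy between the separate, relaxed molecules of the two sides at PBE0-D3(BJ)/def2-SVP//B3LYP-D3(BJ)/def2-SVP in the gas phase. The last single point brings a reaction energy of -48.1 kcal/mol in electronic energy between the separate, relaxed molecules of the two sides at M06-2X/def2-TZVP//B3LYP-D3(BJ)/def2-SVP in the gas phase.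

Now the shifts, in the same order of levels. What does the dispersion term do to the barrier? At B3LYP-D3(BJ)/def2-SVP, in electronic energy, the D3(BJ) dispersion term lowers the barrier, counted from the separated molecules, by 9.3 kcal/mol. And how do the other two levels stand against the level of the geometries? Taking the next name, in electronic energy in the gas phase, the change from B3LYP-D3(BJ)/def2-SVP to PBE0-D3(BJ)/def2-SVP//B3LYP-D3(BJ)/def2-SVP moves the barrier, counted from the separated molecules, by 0.5 kcal/mol, which counts as about the same. For the last single point, in electronic energy in the gas phase, the change from B3LYP-D3(BJ)/def2-SVP to M06-2X/def2-TZVP//B3LYP-D3(BJ)/def2-SVP raises the barrier, counted from the separated molecules, by 5.2 kcal/mol.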